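`C/[C:8](N)=[CH:4]\[CH:6](O)[OH:2]`

Take the bonds to be made and broken, C8-O2 and C6-O2, in this step: `C/[C:8](N)=[CH:4]\[CH:6](O)[OH:2]>>C[C:8](N)([OH:2])/[CH:4]=[CH:6]/O`. This step is classed by the bonds that change in it: a carbon-oxygen bond forms, a carbon-oxygen bond breaks, a carbon-carbon single bond becomes a double bond and a carbon-carbon double bond becomes a single bond; the other members are steps that start from one molecule, taken from two public data sets and computed anew, that share this pattern. The sorting looks at the changing bonds and at which of them share an atom, at nothing beyond in the molecule; the members hold up to 10 non-hydrogen atoms.

What are you looking at on the left? A chain of four carbons, starting with a methyl group on C8. C8 also carries an amino group and is double-bonded to C4, which bears one hydrogen. C4 is singly bonded to C6, and C6 holds one hydrogen and two hydroxyl groups, one of them through O2. Where does O2 go? It leaves C6 and ends up on C8: C6-O2 breaks and C8-O2 forms. What happens in the carbon chain? C8-C4 drops to a single bond, and C6-C4 rises to a double bond. What is new in the product? C8 is now a saturated carbon with a hydroxyl group through O2 beside its amino and methyl groups, and C6, with its one remaining hydroxyl group, is an end of the new double bond. And at the saddle point? There the reacting atoms C8, C4, C6 and O2 form a ring of four atoms.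

Geometries from B3LYP-D3(BJ)/def2-SVP; on them electronic energies in the gas phase, barriers from the minimum at the reactant end of the path. This step's barrier reads 56.2 kcal/mol at B3LYP/def2-SVP and 55.0 kcal/mol at B3LYP-D3(BJ)/def2-SVP, a move by -1.2 kcal/mol. Among the 302 steps of its class computed alike the median move is -0.4 kcal/mol; between -1.1 kcal/mol and +0.2 kcal/mol lie eight of ten: this step lies under the lower end of that span. In the median the class hardly moves, by -0.4 kcal/mol: what matters is the allowance; what carries over to a next step computed alike is the barrier at B3LYP/def2-SVP plus the class's median, with an allowance of 0.7 kcal/mol, as an estimate of the barrier at B3LYP-D3(BJ)/def2-SVP: of the steps counted, eight of ten or more bear that out. With nothing added this step's barriers at B3LYP/def2-SVP and at B3LYP-D3(BJ)/def2-SVP lie 1.2 kcal/mol apart; adding the median gives 55.8 kcal/mol and leaves 0.8 kcal/mol: outside the allowance. This step belongs to the 302 steps counted.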